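In `CC/[N:8]=[C:1](\C)[N:6](C(C)C)[C:9](C)=O>>CC[N:8](/[C:1](C)=[N:6]/C(C)C)[C:9](C)=O`, C9-N8 has to be made and C9-N6 has to be broken. The step drawn here, read from left to right, is a 1,3-shift of an acyl group between the two nitrogens of an amidine. The reactant is an acylated amidine in which the amidine carbon C1 carries a methyl group and is bonded to two nitrogens. N8 is double-bonded to C1 and carries an ethyl group. N6 is single-bonded to C1 and carries an isopropyl group as well as the acetyl group, whose carbonyl carbon is C9. In the reactant N6 has three neighbours and N8 has two. C9 bears a methyl group and a doubly bonded oxygen, and it passes from N6 to N8. In the drawn product, N8 is bonded to C1, to the ethyl group and to C9, while N6 has two neighbours, C1 and the isopropyl group. N6-C1 rises to a double bond, and C1-N8 drops to a single bond. The two molecules are isomers. The level is B3LYP-D3(BJ)/def2-SVP throughout, and the kind of energy is electronic; as its zero a barrier has the reactant at its lowest located minimum; the structures are the gas-phase ones throughout, and a solvent model is laid on them in single-point calculations. This step's barrier is 27.0 kcal/mol in the gas phase and 25.8 kcal/mol in a conductor-like polarizable continuum model of toluene: the change of medium shifts the barrier by -1.2 kcal/mol. Among the steps counted for the class, 86 in all, eight of ten shifts lie from -2.0 kcal/mol to -0.4 kcal/mol, around a median of -1.1 kcal/mol; this step is one of the counted; it lies within that span. For a further step that belongs to this class, its barrier in the gas phase less 1.1 kcal/mol stands for the one in the conductor-like model of toluene; the margin on that is 0.9 kcal/mol, the farthest that the span runs from its median; the margin is on the shift alone, not on how true the continuum model is; at 0.9 kcal/mol the margin is over half of the median's 1.1 kcal/mol: the rule says which way the barrier shifts rather than how far. Taking this step as the case, 27.0 kcal/mol less 1.1 kcal/mol is 25.9 kcal/mol; the calculation in the conductor-like model of toluene gives 25.8 kcal/mol, and that leaves 0.1 kcal/mol, inside the margin; without the 1.1 kcal/mol of the rule the gap is 1.2 kcal/mol.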